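`c1ccc([C:2]#[N+:5][CH2-:1])cc1.C[C:9]#[C:3]c1ncco1`

Today you have two bonds to make, C2-C9 and C1-C3, and you can find all four atoms in the reaction as drawn: `c1ccc([C:2]#[N+:5][CH2-:1])cc1.C[C:9]#[C:3]c1ncco1>>C[C:9]1=[C:3](c2ncco2)[CH2:1][N:5]=[C:2]1c1ccccc1`. As drawn, from left to right, this step is a 1,3-dipolar cycloaddition of a nitrile ylide to an alkyne.

Let us read the partners off the drawing, atom by atom, and I want you to write the labels down as we go. In `c1ccc([C:2]#[N+:5][CH2-:1])cc1` you have a chain of three atoms: C1, N5 and C2. C1 is a methylene end with a formal negative charge. N5 carries a formal positive charge, with a single bond to C1 and a triple bond to C2. C2 bears the phenyl ring. Now go to the other partner, `C[C:9]#[C:3]c1ncco1`. There C9 and C3 are the two ends of a triple bond. C9 bears a methyl group. C3 bears an oxazole ring, attached through the ring carbon that stands between nitrogen and oxygen.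

Now read the right-hand side, `C[C:9]1=[C:3](c2ncco2)[CH2:1][N:5]=[C:2]1c1ccccc1`. You will find C1 joined to C3 and C2 joined to C9. Walk round the new ring with your finger: C1, N5, C2, C9, C3, and back to C1. The new ring of the product has five members. In it, C9-C3 and C2-N5 are drawn as double bonds, and both N5 and C1 are neutral as drawn.

You need two conventions before we walk the path. Energies are given in electronic energy at B3LYP-D3(BJ)/def2-SVP in the gas phase, unless something else is named, and a barrier is counted from the complex of the two partners. Also, the charges are IAO charges and the bond orders are of Wiberg's kind, in the IAO basis.

Follow the path from the reactant end, and keep your eye on the pairs C2 and C9, C1 and C3. 1% into the stretch of the path in which the bonds change, the electronic energy at B3LYP-D3(BJ)/def2-SVP in the gas phase stands at 9.3 kcal/mol above the complex of the two partners; C2-C9 is 2.75 Å long (bond order 0.06), C1-C3 is 2.87 Å long (0.05).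

Where does the transition state lie? The transition state lies at 29% of the stretch of the path in which the bonds change.

And how high does it stand? The calculation finds an 11.8 kcal/mol barrier in electronic energy above the complex of the two partners at B3LYP-D3(BJ)/def2-SVP in the gas phase. Next to that stands a 12.4 kcal/mol barrier in electronic energy above the complex of the two partners at ωB97M-V/def2-TZVP//B3LYP-D3(BJ)/def2-SVP in the gas phase.

How far have the two new bonds come at that saddle point? The two forming bonds have made 18% of their change in bond order at the transition state, on average: by that measure (under 40% early, over 60% late) it is early; where it lies on the way, in per cent of the stretch, is another measure. The path has a single stage.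

Now take the pairs C2 and C9, C1 and C3 once more, beyond the transition state. 51% into the stretch of the path in which the bonds change, the electronic energy at B3LYP-D3(BJ)/def2-SVP in the gas phase stands at 4.7 kcal/mol above the complex of the two partners; C2-C9 is 2.29 Å long (bond order 0.47), C1-C3 is 2.12 Å long (0.50). The point at 51% of that stretch is not the path's end: its energy stands 90.1 kcal/mol above the minimum at the product end of the path. The step has a reaction energy in electronic energy between the minima at the two ends of the path at B3LYP-D3(BJ)/def2-SVP in the gas phase that comes to -85.4 kcal/mol.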